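`[Pd+:5](<-[P:1](C)(C)C)(<-[OH:4][B-:2]1(OCCO1)[c:3]1ccc(F)cc1)[c:6]1c2cn(C(C)C)nc2nc(n1)N(C(c1ccccc1)=O)C(=O)c1ccccc1`

Begin with what stays the same on both sides of this step: Pd5 keeps C6 of the fused ring system, the isopropyl group stays on its ring nitrogen, both benzoyl groups stay on the nitrogen outside the rings, and O4 stays bonded to Pd5 and to B2. Here is the step: `[Pd+:5](<-[P:1](C)(C)C)(<-[OH:4][B-:2]1(OCCO1)[c:3]1ccc(F)cc1)[c:6]1c2cn(C(C)C)nc2nc(n1)N(C(c1ccccc1)=O)C(=O)c1ccccc1>>[Pd:5](<-[OH:4][B:2]1OCCO1)([c:3]1ccc(cc1)F)(<-[P:1](C)(C)C)[c:6]1nc(nc2nn(C(C)C)cc12)N(C(=O)c1ccccc1)C(c1ccccc1)=O`. What happens here is an aryl transfer from boron to palladium (a transmetalation). What else sits on the metal? Pd5 carries trimethylphosphine through P1. And what sits on boron? You find O4, both oxygens of the glycol ring, and the fluorophenyl group through C3, with the fluorine at the far end of that aryl ring. C3 already touches Pd5 at the start, though the drawing shows no bond between the two. C3 leaves B2 for Pd5. OrbMol v2 (a neural network potential) provided both energies and geometries.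

The forecaster, who saw only the drawing and no number, reasoned that the usual costly approach of the aryl group to the metal had largely been paid already, leaving a shift round the ring of Pd5, O4, B2 and C3. An anionic boron beside a cationic metal looked helpful to the forecaster, and the electron-poor fused ring at C6 seemed to make the metal more electrophilic. The para fluorine appeared to take very little from the nucleophilicity of C3. The glycol ring offered boron its oxygen donors, which promised a well stabilised neutral boron product, although the strong phosphine was thought to weaken the incoming bond somewhat. The strain of the ring and a real boron-carbon bond still to be broken stood in the way, so the forecaster settled on a modest barrier and ruled out a free slide. The saddle point was placed fairly early to central, with the aryl ring tilted and bridging Pd5 and B2.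

Now hold that forecast against the calculation. What did the step cost? Values are gas-phase electronic energy, measured from the first minimum. The step needs a climb of 12.1 kcal/mol to the saddle point. One initial conformer lies behind the barrier. The guess of 10.0 kcal/mol for the barrier came out 2.1 kcal/mol too low. End minus start is -0.3 kcal/mol, too little to call one the lower. The potential was fitted to ωB97M-V/def2-TZVPD.

How far has the aryl group travelled? In the starting form Pd5-C3 is 2.36 Å, at the top of the barrier 2.15 Å, in the final form 2.05 Å. The forecast of 2.25 Å for the forming bond at the transition state turned out 0.10 Å too long. And the bond it leaves? In the starting form C3-B2 is 1.64 Å, at the top of the barrier 2.04 Å. The guess for the breaking bond at the transition state, 1.90 Å, came out 0.14 Å too short. What does boron do meanwhile? In the starting form B2-O4 is 1.56 Å, at the top of the barrier 1.46 Å, in the final form 1.38 Å, and the total of the angles between the oxygens at B2 moves from 325° through 343° at the top of the barrier to 360°. Does the rest of the metal's grip move? In the starting form Pd5-O4 is 2.12 Å, at the top of the barrier 2.17 Å, and Pd5-C6 stays at 1.95 Å throughout. What arrangement does the metal take? At the top of the barrier the four atoms on Pd5 pair off, C3 across from P1 and O4 across from C6. Does that pairing last? The angle P1-Pd5-C3 moves from 173° at the top of the barrier to 177° in the final form. No further arrangement of the groups round palladium was computed.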